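`COc1ccc([C:7]2=[CH:1][CH:4]=[CH:6][C@@H:3]2[SiH3:9])cc1>>COc1ccc([C@@:7]2([SiH3:9])[CH:1]=[CH:4][CH:6]=[CH:3]2)cc1`

`CO[C:7]1=[CH:1][CH:4]=[CH:6][C@@H:3]1[SiH3:9]>>CO[C@@:7]1([SiH3:9])[CH:1]=[CH:4][CH:6]=[CH:3]1`

As drawn, from left to right, either reaction is a [1,5]-sigmatropic shift of a silyl group around a cyclopentadiene ring.

Same in both: a five-membered carbon ring carrying a silyl group, with everything that reacts inside that ring and on its silicon. Going round the ring in each reactant, the atoms are C7, C1, C4, C6, C3 and back to C7. C3 is the one saturated ring carbon; it holds a hydrogen and Si9, and Si9 has three hydrogens of its own. C7 is the neighbouring ring carbon and has no hydrogen.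

The drawn change is identical for the two members. Si9-C7 forms and Si9-C3 breaks, so the silyl group passes from C3 to C7. Around the ring, C7-C1 drops to a single bond, C4-C6 drops to a single bond, C1-C4 rises to a double bond and C3-C6 rises to a double bond.

One group is changed, and it stands on C7, the atom that gains the bond to silicon, next to C3, the atom that loses it. The 4-methoxyphenyl member has a benzene ring there, joined through a ring carbon, with a methoxy group at its para position. The methoxy member has a methoxy group there, joined through oxygen.

Each product is an isomer of its reactant: C7 is now the saturated ring carbon, holding both the silyl group and the changed group.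

Every barrier below is an electronic energy at B3LYP-D3(BJ)/def2-SVP; gaps of 1.0 kcal/mol or less are left uncalled; the energies in both media rest on the geometries optimised in the gas phase; a barrier means, for both members, the height above the reactant at its lowest located minimum.

The barriers in the gas phase are 17.1 kcal/mol for the 4-methoxyphenyl member and 20.9 kcal/mol for the methoxy member: the two lie 3.8 kcal/mol apart, and the 4-methoxyphenyl member has the lower barrier.

For the 4-methoxyphenyl member the barrier in a conductor-like polarizable continuum model of acetonitrile is 17.2 kcal/mol, for the methoxy member it is 20.9 kcal/mol; the gap is 3.7 kcal/mol, and the lower barrier is the 4-methoxyphenyl member's.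

From the gas phase to the conductor-like model of acetonitrile the 4-methoxyphenyl member's barrier moves by +0.1 kcal/mol and the methoxy member's by 0.0 kcal/mol; taken as the methoxy member's barrier less the 4-methoxyphenyl member's, the gap is +3.8 kcal/mol in the gas phase and +3.7 kcal/mol in the conductor-like model of acetonitrile, a move of 0.1 kcal/mol.

For the 132 pairs counted in this class, which 107 reactions make up, the sizes of the moves have these medians: 0.1 kcal/mol for a barrier, 0.2 kcal/mol for a gap; for eight of ten gaps the move is 0.5 kcal/mol or less; of the 98 pairs whose gap is called in the gas phase, the order in the conductor-like model of acetonitrile is the same in 95, the reverse in none and too close to call in 3; this pair is one of those counted.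

With a further pair of the class in view, the gap in the gas phase carries over to the conductor-like model of acetonitrile as it is, within 0.5 kcal/mol in eight cases of ten; a barrier's own median move, 0.1 kcal/mol, does not exceed a gap's 0.2 kcal/mol; none of these numbers says how accurate the continuum model is.

With 0.1 kcal/mol, the move of this pair's gap lies within the allowance of 0.5 kcal/mol; the pair's order holds: the 4-methoxyphenyl member has the lower barrier in the gas phase and in the conductor-like model of acetonitrile.

How often such an estimate holds was counted on some computed cases of the class; for further cases it may hold less often.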